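Note to self, the groups on the reacting atoms, straight off the drawing: `COC(=O)[C:7](C)=[N+:1]=[N-:4].C[C:5]#[C:6]Br>>COC(=O)[C@@:7]1(C)[N:1]=[N:4][C:5](C)=[C:6]1Br`.

As drawn, from left to right, this step is a 1,3-dipolar cycloaddition of a diazo compound to an alkyne.

On the left, C7 is the diazo carbon. It carries a methyl group and a methyl ester group, with the ester's carbonyl carbon bonded straight to C7, and it has no hydrogen. C7 is double-bonded to N1, which has the formal plus charge, and N1 is double-bonded to the terminal N4, which has the formal minus charge. The other molecule is an alkyne with the triple bond C5-C6. C5 carries a methyl group and C6 carries a bromine atom, so neither alkyne carbon bears a hydrogen.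

The pairing as drawn: C7 goes to the bromine-bearing C6, and N4 goes to the methyl-bearing C5. C7-C6 forms and N4-C5 forms. Those are the two bonds that form, and nothing breaks. C7-N1 drops to a single bond. C5-C6 drops to a double bond. N1 and N4 are drawn doubly bonded on both sides of the arrow, and the formal charges on them are gone from the right-hand side. At the saddle point the reacting atoms form a ring of five atoms, and the ester's carbonyl group is s-trans to the reacting C7-N1 double bond.

The product has one new ring, five-membered, with the nitrogen pair in it. C7 now bears the methyl group, the ester group, N1 and C6, four different substituents, and is drawn with a defined configuration. C5 and C6 now share the ring's carbon-carbon double bond, with the methyl group on C5 and the bromine on C6.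

Electronic energies in the gas phase, barriers from the separated molecules; both levels on geometries from B3LYP-D3(BJ)/def2-SVP.

This step's barrier is 20.1 kcal/mol at M06-2X/def2-TZVP and 17.7 kcal/mol at ωB97M-V/def2-TZVP: it moves by -2.4 kcal/mol.

Eight of ten of the 226 steps of its class computed alike show a move between -2.4 kcal/mol and -1.4 kcal/mol, with a median of -1.9 kcal/mol: this step lies at the lower edge of that span.

A next step of this class computed alike: its barrier at M06-2X/def2-TZVP plus the class's median, give or take 0.5 kcal/mol, is what to expect at ωB97M-V/def2-TZVP: it held in eight of ten or more of these steps.

For this step the sum is 18.2 kcal/mol and the barrier at ωB97M-V/def2-TZVP 17.7 kcal/mol: 0.5 kcal/mol apart, within the allowance.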